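I start with the drawing: `CC1(C)[CH:3]=[CH:6][CH:9]=[CH:5]1.O=[N+]([O-])[C:7]#[C:2]C(F)(F)F>>CC1(C)[C@@H:3]2[CH:6]=[CH:9][C@H:5]1[C:2](C(F)(F)F)=[C:7]2[N+](=O)[O-]`. What sits on the reacting atoms? The first partner is a five-membered ring. C3 and C5 each carry one hydrogen, and both are bonded to the ring carbon with the two methyl groups. C3 is double-bonded to C6, and C5 to C9. In the second partner C7 carries the nitro group, C2 carries the trifluoromethyl group, and C7-C2 is a triple bond.

So two bonds must form, C3-C7 and C5-C2. C6-C9 rises to a double bond. C3-C6 and C9-C5 each drop to a single bond. C7-C2 is left as a double bond in the product.

As drawn, from left to right, this step is a Diels-Alder reaction with an alkyne as the dienophile.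

What could one say from the structures alone? The forecaster reasoned that both ends of the alkyne were strongly electron-poor. Against the electron-rich diene the frontier orbital gap should be small, and the barrier should be low. The forecaster thought alkynes somewhat less reactive than the matching alkenes. The forecaster argued that two pi bonds were traded for two sigma bonds. The reaction energy should therefore be strongly negative. The bicyclic product should claw back part of that gain.

Now I need a number. What follows is electronic energy at ωB97M-V/def2-TZVP on geometries from B3LYP-D3(BJ)/def2-SVP in the gas phase, with each barrier counted from the separated molecules, wherever nothing else is named. The calculation gives a 5.2 kcal/mol barrier above the separated molecules, in electronic energy at ωB97M-V/def2-TZVP//B3LYP-D3(BJ)/def2-SVP in the gas phase. On the height of the climb: the blind forecast of 13.0 kcal/mol for the barrier in electronic energy above the separated molecules at ωB97M-V/def2-TZVP//B3LYP-D3(BJ)/def2-SVP in the gas phase lies 7.8 kcal/mol over the calculated value.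

That is only the bare energy, so I go on kind by kind. Zero-point energy comes next, and I write down a 6.1 kcal/mol barrier above the separated molecules, in electronic energy with zero-point energy at ωB97M-V/def2-TZVP//B3LYP-D3(BJ)/def2-SVP in the gas phase. For enthalpy I have a 5.9 kcal/mol barrier above the separated molecules, in enthalpy at ωB97M-V/def2-TZVP//B3LYP-D3(BJ)/def2-SVP in the gas phase. Free energy is my next stop, and there I find a 19.3 kcal/mol barrier above the separated molecules, in free energy (harmonic, 1 atm) at ωB97M-V/def2-TZVP//B3LYP-D3(BJ)/def2-SVP in the gas phase.

The soft vibrations need a decision. Grimme's treatment gives each vibration an entropy between that of a harmonic oscillator and that of a free rotor, the softer the vibration the closer to the rotor, while zero-point energy and enthalpy stay harmonic. With that treatment I get a 20.0 kcal/mol barrier above the separated molecules, in free energy (low modes after Grimme, 1 atm) at ωB97M-V/def2-TZVP//B3LYP-D3(BJ)/def2-SVP in the gas phase.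

The standard state is the last switch. The harmonic count now stands at a 17.4 kcal/mol barrier above the separated molecules, in free energy (harmonic, 1 M) at ωB97M-V/def2-TZVP//B3LYP-D3(BJ)/def2-SVP in the gas phase. The low-mode count comes to an 18.1 kcal/mol barrier above the separated molecules, in free energy (low modes after Grimme, 1 M) at ωB97M-V/def2-TZVP//B3LYP-D3(BJ)/def2-SVP in the gas phase.

Where does the count start? From the complex I read an 11.7 kcal/mol barrier above the complex of the two partners, in electronic energy at ωB97M-V/def2-TZVP//B3LYP-D3(BJ)/def2-SVP in the gas phase. In free energy the same start yields a 13.6 kcal/mol barrier above the complex of the two partners, in free energy (harmonic, 1 atm) at ωB97M-V/def2-TZVP//B3LYP-D3(BJ)/def2-SVP in the gas phase.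

Where does the step lead? The path closes with a -53.3 kcal/mol reaction energy between the minima at the two ends of the path, in electronic energy at ωB97M-V/def2-TZVP//B3LYP-D3(BJ)/def2-SVP in the gas phase. The geometry method has a -49.8 kcal/mol reaction energy between the minima at the two ends of the path, in electronic energy at B3LYP-D3(BJ)/def2-SVP in the gas phase. The separated molecules give a -59.9 kcal/mol reaction energy between the separate, relaxed molecules of the two sides, in electronic energy at ωB97M-V/def2-TZVP//B3LYP-D3(BJ)/def2-SVP in the gas phase. The blind forecast of -46.0 kcal/mol for the reaction energy in electronic energy between the separate, relaxed molecules of the two sides at ωB97M-V/def2-TZVP//B3LYP-D3(BJ)/def2-SVP in the gas phase lies 13.9 kcal/mol over the calculated value.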